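Dear colleague, how high is the barrier for the tetrazole to swing past the central benzene ring in this compound? Here is the drawing. `COc1ccc2nc(-c3c[cH:2][c:8](-[n:1]4[n:5]nn[c:10]4-[c:9]4cc(OC)c(OC)c(OC)[cH:6]4)[c:3]([O:7]C)c3)sc2c1`

Reading from the far end, a benzothiazole with one methoxy group hangs from the central benzene ring, at the position opposite C8. The tetrazole joins that ring through N1, and the lone carbon of the tetrazole holds a trimethoxyphenyl ring. The moving part is N1-C8, a single bond that links two aromatic rings directly.

The drawing leaves several things open. Does the turn go through a form with both rings in one plane? What sits on each side of the axis? How far does the twist travel, and which atoms face each other at the top of the pass? How tight do the contacts get? Do the angle at C8 and the bond itself give way? Does anything else move along? Do the two ends differ in energy?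

No bond forms or breaks: this is a rotation about the bond between two aromatic rings, by way of the flat form. Of the four atoms beside the axis, C3 bears a methoxy group, C2 bears a hydrogen, C10 bears an aryl ring and N5 is bare.

Now for the shape at the three points. At the transition state the twist about N1-C8 comes to 0°; it is about 85° in the first minimum and about 80° in the second minimum. At the transition state C10 faces C2 and N5 faces C3. The torsion C10-N1-C8-C3 measures 180° at the transition state.

Two contacts tell how tight the pass gets. C9···H2 at 2.25 Å is the closest contact on its side at the transition state. N5···O7 closes to 2.58 Å at the transition state.

The framework answers next. The angle N1-C8-C2 reads 119° at the transition state, against 120° in the first minimum and 120° in the second minimum. N1-C8 goes from 1.42 Å in the first minimum to 1.43 Å at the transition state and to 1.42 Å in the second minimum. C10-C9 turns as well on the way.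

Last come the energies. Barriers are gas-phase electronic energies above the starting form. In place of DFT stands OrbMol v2, a neural network potential whose teacher was ωB97M-V/def2-TZVPD; only one starting conformer was followed. The passage costs a barrier of 11.2 kcal/mol. The two minima lie 0.1 kcal/mol apart, too little to call one the lower. Only this passage was computed, not the one that brings C10 past C3.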